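We start by reading the groups on the reacting atoms in `CS/[CH:3]=[CH:4]/[C:9](C)=[CH2:1].CCOC(=O)[C:6]#[CH:2]>>CCOC(=O)[C:6]1=[CH:2][C@H:3](SC)[CH:4]=[C:9](C)[CH2:1]1`. C3 carries a methylthio group, and its neighbour C4 carries a hydrogen. C9 carries a methyl group and is joined to the methylene end C1. On the other partner, C6 carries the ethyl ester and C2 carries a hydrogen. Now we draw in the changes. Two bonds must form, C1-C6 and C3-C2, and a six-membered ring closes. C1-C9 and C4-C3 each drop to a single bond, C9-C4 rises to a double bond, and the triple bond C6-C2 becomes a double bond.

The step drawn here, read from left to right, is a Diels-Alder reaction with an alkyne as the dienophile. Turning an acyl group about its bond to the alkyne carbon can give more than one saddle point, and only one of them is given here, so its barrier is not shown to be the lowest; in a check of twelve reactions of ester and ketone alkynes (b3lyp-d3bj with def2-svp, three starts each, one group turned) two or three were found, the next about as high as the lowest on ten.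

What would one expect from these structures alone? The methylthio group on C3 should raise the highest occupied orbital of the diene, and the ester on C6 should lower the empty orbital of the alkyne. The methyl on C9 should add some further activation. The forecaster reasoned that the alkyne would still be somewhat less reactive than an alkene because its carbons would suffer more distortion. It expected a barrier lower than that of an unactivated case. For the far end of the path, the forecaster reasoned that two pi bonds would be traded for two sigma bonds. It expected an alkyne to release more than an alkene would, and it thought the loss of diene conjugation would offset part of that.

Before we write any energy on the board, unless the sentence names something else, read every energy as electronic energy at ωB97M-V/def2-TZVP on geometries from B3LYP-D3(BJ)/def2-SVP in the gas phase and every barrier as measured from the separated molecules. For this saddle point the calculation gives an 18.0 kcal/mol barrier above the separated molecules, in electronic energy at ωB97M-V/def2-TZVP//B3LYP-D3(BJ)/def2-SVP in the gas phase. On the height of the saddle point, the blind forecast of 19.0 kcal/mol for the barrier in electronic energy above the separated molecules at ωB97M-V/def2-TZVP//B3LYP-D3(BJ)/def2-SVP in the gas phase lies 1.0 kcal/mol over the calculated value and counts as a hit.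

Now we hold the structures fixed and go across the methods: with the saddle point and the minima on both sides kept as optimised at B3LYP-D3(BJ)/def2-SVP, the barrier in electronic energy above the separated molecules in the gas phase comes to 11.9 kcal/mol at B3LYP-D3(BJ)/def2-SVP, 17.9 kcal/mol at M06-2X/def2-TZVP, 10.1 kcal/mol at PBE0-D3(BJ)/def2-SVP, 16.5 kcal/mol at ωB97X-D/def2-SVP and 18.0 kcal/mol at ωB97M-V/def2-TZVP. We take the shifts one at a time. With B3LYP-D3(BJ)/def2-SVP as the reference, M06-2X/def2-TZVP//B3LYP-D3(BJ)/def2-SVP gives a barrier, counted from the separated molecules, that is 6.0 kcal/mol higher, in electronic energy in the gas phase. On the same footing, with B3LYP-D3(BJ)/def2-SVP as the reference, ωB97X-D/def2-SVP//B3LYP-D3(BJ)/def2-SVP gives a barrier, counted from the separated molecules, that is 4.6 kcal/mol higher, in electronic energy in the gas phase. For the third, with B3LYP-D3(BJ)/def2-SVP as the reference, PBE0-D3(BJ)/def2-SVP//B3LYP-D3(BJ)/def2-SVP gives a barrier, counted from the separated molecules, that is 1.8 kcal/mol lower, in electronic energy in the gas phase.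

We add the continuum media last. Going from the gas phase to a conductor-like polarizable continuum model of acetonitrile at B3LYP-D3(BJ)/def2-SVP, in electronic energy, raises the barrier, counted from the separated molecules, by 1.1 kcal/mol. Beside that, going from the gas phase to the SMD (solvation model based on density) continuum model of acetonitrile at B3LYP-D3(BJ)/def2-SVP, in electronic energy, moves the barrier, counted from the separated molecules, by 0.7 kcal/mol: the two values count as about the same. Then, going from the gas phase to a conductor-like polarizable continuum model of toluene at B3LYP-D3(BJ)/def2-SVP, in electronic energy, moves the barrier, counted from the separated molecules, by 0.6 kcal/mol: the two values count as about the same. And on the board's last line, going from the gas phase to the SMD (solvation model based on density) continuum model of toluene at B3LYP-D3(BJ)/def2-SVP, in electronic energy, moves the barrier, counted from the separated molecules, by 0.4 kcal/mol: the two values count as about the same.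

Where does the step lead? The path has a reaction energy that comes to -65.7 kcal/mol between the minima at the two ends of the path, in electronic energy at ωB97M-V/def2-TZVP//B3LYP-D3(BJ)/def2-SVP in the gas phase. The geometry's method gives a reaction energy that comes to -67.0 kcal/mol between the minima at the two ends of the path, in electronic energy at B3LYP-D3(BJ)/def2-SVP in the gas phase. The separated partners give a reaction energy that comes to -72.3 kcal/mol between the separate, relaxed molecules of the two sides, in electronic energy at ωB97M-V/def2-TZVP//B3LYP-D3(BJ)/def2-SVP in the gas phase. The blind forecast of -44.0 kcal/mol for the reaction energy in electronic energy between the separate, relaxed molecules of the two sides at ωB97M-V/def2-TZVP//B3LYP-D3(BJ)/def2-SVP in the gas phase lies 28.3 kcal/mol over the calculated value.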